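How high is the barrier for this radical step, and how long is the new bond at the saddle point?

Begin with what the forecaster could see, and what it could not. It had the drawn structures and the bonds that change, and it had no number from the calculation. The step as drawn is `[C@@H]1([N:1](c2ccccc2)[CH2:5])[C@@H](O)C(C)(Oc2c1cc(cc2)C#N)C.[CH2:2]=[CH:4]C#N>>c12ccc(cc2[C@H]([N:1](c2ccccc2)[CH2:5][CH2:2][CH:4]C#N)[C@H](C(C)(C)O1)O)C#N`.

The drawing shows an attack of a carbon radical on an alkene bearing an acceptor group.

Let us read the drawing together. The substrate holds a six-membered ring with one oxygen in it, fused to a benzene ring that bears a cyano group. In the substrate, N1 carries a phenyl group, a ring carbon and the methylene radical carbon C5. In the acrylonitrile, C2 is the terminal alkene carbon and C4 carries the cyano group. C5-C2 forms, C2-C4 falls to a single bond, and the product has its radical centre on C4.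

Now follow the forecaster's thinking. The forecaster reasoned that the lone pair on N1 would donate into the singly occupied orbital at C5 and make that radical strongly nucleophilic. It reasoned that polar charge transfer to the acrylonitrile should stabilise the transition state. The forecaster thought that the phenyl group on N1 would compete for that lone pair and that the radical should be less nucleophilic for it. The forecaster assumed that soft motions of the two partners would stiffen at the transition state and that this should put the free energy barrier above the electronic one. The forecaster expected a clearly exothermic step, because a sigma bond would replace a pi bond and the product radical should be stabilised. That should give a long forming bond at the saddle point.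

Now to the calculation. For everything below, the zero is the complex of both partners, with gas-phase free energy (298 K and 1 atm, Grimme's treatment of low modes).

Structures and energies rest on OrbMol v2, a neural network potential.

Take the height of the step. This addition has a barrier that comes to 10.0 kcal/mol. The blind guess of 8.0 kcal/mol for the barrier lies 2.0 kcal/mol under the calculated value. Only one starting arrangement and conformer of the partners was followed.

For the balance of the whole step, the computation gives a reaction energy that comes to -14.3 kcal/mol from the first minimum to the last.

Turn next to the geometry. The alkene bond appears with C2-C4 measuring 1.33 Å at the path's reactant end, C2-C4 at 1.36 Å at the saddle point and C2-C4 at 1.49 Å at the end of the path. The bond from nitrogen to the methylene carbon appears with an N1-C5 length of 1.38 Å at the start of the path, N1-C5 at 1.37 Å at the transition state and N1-C5 at 1.45 Å at the path's end.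

That leaves your second question, the new bond. The optimised structures have C5-C2 at 1.54 Å at the path's end and C5-C2 at 2.31 Å at the saddle point. The guess of 2.30 Å for C5-C2 is 0.01 Å shorter than the calculated value. The potential mimics ωB97M-V with def2-TZVPD.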